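Look at the sulfur in this reaction and ask what sits on it and next to it: `Clc1ccc([S@:9]([CH2:6][CH:7]=[CH2:4])=[O:8])cc1>>Clc1ccc([S:9][O:8][CH2:4][CH:7]=[CH2:6])cc1`.

As drawn, from left to right, this step is a [2,3]-sigmatropic rearrangement of an allylic sulfoxide or selenoxide (the Mislow-Evans type).

What does S9 carry in the reactant? Three groups, as drawn: a double bond to O8, a para-chlorophenyl ring, and an allyl chain attached through C6. The sulfur is also drawn as a stereocentre. And the chain? C6 is a methylene carbon bonded to S9, C7 bears one hydrogen, and C4 is the methylene end, joined to C7 by a double bond. The chlorine stands para to sulfur on a six-membered ring, and you can leave that ring aside: none of its bonds is among those that change, and the bond to chlorine is not either.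

Which bonds do change? Look at the two ends of the chain. At one end, oxygen meets the methylene carbon: C4-O8 forms. At the other end, C6-S9 breaks. Inside the chain, C4-C7 drops to a single bond and C7-C6 rises to a double bond. Between sulfur and oxygen, S9-O8 drops to a single bond.

How many atoms take part? Five: S9, O8, C4, C7 and C6. At the saddle point, these reacting atoms form a ring of five atoms.

What is new in the product? O8 now bridges S9 and C4, the sulfur bears just the aryl ring and O8 and carries no stereo mark, and C6 is now the methylene end of the double bond.

Counted from the reactant at its lowest located minimum; in this class one molecule passes through the saddle point; all at B3LYP-D3(BJ)/def2-SVP in the gas phase, the geometries and harmonic frequencies too.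

Zero-point energy is what a molecule's vibrations keep at absolute zero; a barrier takes in its change from starting point to saddle point.

A correction of -0.5 kcal/mol leads from 11.4 kcal/mol in electronic energy to 10.9 kcal/mol with zero-point energy.

Over 114 counted reactions of the class: a median of -0.7 kcal/mol, -1.0 kcal/mol to -0.5 kcal/mol for four in five.

Taking 0.7 kcal/mol off the electronic barrier of each of these reactions gave the one with zero-point energy to within 0.3 kcal/mol in at least four cases in five: the margin to keep.

Here: 10.7 kcal/mol with the median correction, 10.9 kcal/mol by the calculation: 0.2 kcal/mol apart, inside the margin. On the same geometries the more reliable ωB97M-V/def2-TZVP gives this step an electronic barrier of 23.8 kcal/mol.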